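Which groups sit on the reacting atoms? The reaction as drawn is `c1coc([C:7](=[O:1])[CH2:9][B:5]2OCCCO2)c1>>c1coc([C:7]([O:1][B:5]2OCCCO2)=[CH2:9])c1`. The step drawn here, read from left to right, is a 1,3-shift of boron from carbon to oxygen in an alpha-boryl ketone.

What does the reactant carry at each of these atoms? C7 is a carbonyl carbon, double-bonded to O1. It bears a furan ring, joined through the ring carbon next to the furan oxygen, and it bears C9 on its other side. C9 is a methylene carbon with two hydrogens, set between C7 and B5. Besides C9, B5 carries two oxygens, and these belong to a six-membered ring of boron, two oxygens and three methylene carbons.

Which bonds change between these atoms? B5-C9 breaks and B5-O1 forms. C9-C7 rises to a double bond, and C7-O1 drops to a single bond.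

What is new in the product? O1 now links C7 to B5, and C9 now stands as a terminal methylene on the new carbon-carbon double bond.

Barriers from the reactant at its lowest located minimum, in electronic energy, in the gas phase, on geometries optimised at B3LYP-D3(BJ)/def2-SVP. From B3LYP/def2-SVP to B3LYP-D3(BJ)/def2-SVP this step's barrier goes from 27.1 kcal/mol to 27.8 kcal/mol: by +0.7 kcal/mol. The median move among 88 steps of its class computed alike is +0.9 kcal/mol; the middle eight tenths reach from 0.0 kcal/mol to +2.4 kcal/mol: this step lies inside that span. In size the class's median move, +0.9 kcal/mol, stays under the allowance, so the allowance matters more; for a next step computed alike expect the barrier at B3LYP-D3(BJ)/def2-SVP within 1.5 kcal/mol of its barrier at B3LYP/def2-SVP plus the class's median: in eight of ten cases or more a counted step stayed within the allowance. The bare distance between this step's two barriers is 0.7 kcal/mol; the sum with the median, 28.0 kcal/mol, is 0.2 kcal/mol off, within the allowance. The 88 steps counted do not include this step.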